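The case pairs a diazoalkane, `C[CH:1]=[N+:9]=[N-:8]`, with a cyclic anhydride, `C[C:6]1=[CH:4]C(=O)OC1=O`. In the first partner C1 carries a methyl group and one hydrogen and is joined to N9, which is drawn with a positive formal charge; N8 is the terminal nitrogen and is drawn with a negative one. In the second partner C6 and C4 are the two ends of the ring's carbon-carbon double bond. C6 bears a methyl group and C4 a hydrogen, and each of them is attached to one carbonyl carbon of the anhydride. The product, `C[C@@H:1]1[N:9]=[N:8][C@H:4]2C(=O)OC(=O)[C@@:6]12C`, holds a new ring made of C1, N9, N8, C4 and C6, which shares the C6-C4 edge with the anhydride ring.

The drawn structures fix the bookkeeping. C1-C6 forms and N8-C4 forms. C1-N9 drops to a single bond, and C6-C4 drops to a single bond. At the transition state the reacting atoms form a ring of five atoms. C1, C4 and C6 become stereocentres in the product, with C6 bonded to four carbon atoms.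

Several things remain open once the drawing has been read. Does the path contain one stage or an intermediate between the two closures? Where in the course of the bond changes does the transition state lie? How long are the two new contacts at given points, and how high is the energy there?

A convention is needed for what follows: barriers are counted from the complex of the two partners; unless something else is named they are given in electronic energy, in the gas phase, at B3LYP-D3(BJ)/def2-SVP. A second one concerns the bonding measures: the bond orders are of Wiberg's kind, in the IAO basis and the charges are IAO charges.

On the question of stages, the path runs in one stage. The path can then be followed from the reactant end, and the quantities to watch are the two contacts between the partners, one from C1 to the methyl-bearing C6 and one from N8 to the hydrogen-bearing C4. In the calculation, 26% into the stretch of the path in which the bonds change, the electronic energy at B3LYP-D3(BJ)/def2-SVP in the gas phase stands at 10.5 kcal/mol above the complex of the two partners; C1-C6 is 2.42 Å long (bond order 0.18), N8-C4 is 2.44 Å long (0.15).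

The next matter is the location of the energy maximum. Here the transition state lies at 43% of the stretch of the path in which the bonds change, and judged by how far the bond changes have come, the transition state is early. The climb to it comes out as a barrier of 13.3 kcal/mol in electronic energy above the complex of the two partners at B3LYP-D3(BJ)/def2-SVP in the gas phase. A single-point treatment on the same geometries yields a barrier of 14.3 kcal/mol in electronic energy above the complex of the two partners at ωB97M-V/def2-TZVP//B3LYP-D3(BJ)/def2-SVP in the gas phase.

How do the two new bonds progress relative to the whole stretch? What the computed bond orders show is this: C1-C6 is half changed at 50% of the stretch of the path in which the bonds change, and N8-C4 is half changed at 59% of that stretch.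

What remains is the product end, where the interest lies in the lengths the two new ring bonds have reached and in the position of the energy relative to the starting complex. Computed for that end, 99% into the stretch of the path in which the bonds change, the electronic energy at B3LYP-D3(BJ)/def2-SVP in the gas phase stands at 14.8 kcal/mol below the complex of the two partners; C1-C6 is 1.60 Å long (bond order 0.91), N8-C4 is 1.61 Å long (0.88).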